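`C[C:5](C)=[O+:6][O-:7].CC(C)(CC#N)[SH:1]`

Two methyl groups sit on C5, two more on the carbon next to S1, and that same carbon also carries a methylene bearing the cyano group, as drawn in `C[C:5](C)=[O+:6][O-:7].CC(C)(CC#N)[SH:1]>>CC(C)(CC#N)[S:1][C:5](C)(C)[O:6][OH:7]`. As drawn, from left to right, this step is an addition of the S-H bond of a single thiol molecule across a carbonyl oxide, computed in the gas phase. The left side holds two molecules. The carbonyl oxide `C[C:5](C)=[O+:6][O-:7]` is a chain of three heavy atoms, C5, O6 and O7, with a double bond from C5 to O6, a formal plus charge on the middle atom O6 and a formal minus charge on the end atom O7. The thiol `CC(C)([SH:1])CC#N` is a neutral molecule with H1 as the one hydrogen on S1. The right side holds a single neutral molecule, `CC(C)(CC#N)[S:1][C:5](C)(C)[O:6][OH:7]`. Two bonds are new there, C5-S1 and O7-H1, and S1-H1 is gone. C5-O6 drops to a single bond. C5 now carries four single bonds, to its two methyl carbons, S1 and O6. S1 now stands between C5 and the carbon that bears the cyano-tipped chain. O6 and O7 carry no formal charge on this side, and O7 with H1 ends the chain as a hydroperoxide group. Electronic energies in the gas phase are used throughout; the geometries come from B3LYP-D3(BJ)/def2-SVP and stay the same at both levels; each reaction energy is taken between the separate, relaxed molecules of the two sides. For this step the calculation gives a reaction energy of -38.0 kcal/mol at B3LYP-D3(BJ)/def2-SVP and of -32.6 kcal/mol at B3LYP-D3(BJ)/def2-TZVP; that is a shift of +5.4 kcal/mol. In this class, with 92 steps counted, the median shift is +6.0 kcal/mol, with eight of ten between +5.2 kcal/mol and +7.4 kcal/mol; this step is among those counted and lies inside that span. For a further step in this class, add 6.0 kcal/mol to its reaction energy at B3LYP-D3(BJ)/def2-SVP to estimate the one at B3LYP-D3(BJ)/def2-TZVP, usually to within 1.4 kcal/mol, that span's farthest reach from its median; such a margin covers the move from one level to the other and says nothing of the error left at the second. Applied to this step, the rule turns -38.0 kcal/mol into -32.0 kcal/mol (plus 6.0 kcal/mol); at B3LYP-D3(BJ)/def2-TZVP the calculation gives -32.6 kcal/mol, a gap of 0.6 kcal/mol, inside the margin; taken over unchanged, the value at B3LYP-D3(BJ)/def2-SVP would lie 5.4 kcal/mol from the one at B3LYP-D3(BJ)/def2-TZVP.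

How often such an estimate holds was counted on some computed cases of the class; for further cases it may hold less often.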